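How high is the barrier when this open chain closes to a ring, and is that one number or several?

Let us begin with the groups on the reacting atoms in `CC(C)(C)[C-:4]([N+:3]#[C:8]C)[C:9](C)=[O:1]>>CC(C)(C)[c:4]1[n:3][c:8](C)[o:1][c:9]1C`. C4 carries a tert-butyl group and the formal negative charge, and its two other neighbours are N3 and C9. C9 is the carbonyl carbon of an acetyl group: it bears a methyl group and is double-bonded to O1. N3 carries the formal positive charge and is triple-bonded to C8, and C8 bears a methyl group. Read along the chain, the atoms run O1, C9, C4, N3, C8, with O1 at one end and C8 at the other. Joining the two ends closes a ring. The product `C[c:8]1[n:3][c:4](C(C)(C)C)[c:9](C)[o:1]1` is an oxazole, a five-membered ring of three carbons, one nitrogen and one oxygen, with the tert-butyl group on C4 and methyl groups on C8 and C9.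

Now the bonds. One bond forms, C8-O1, and none breaks. The other changes are changes of bond order as drawn: C4-C9 rises to a double bond, C9-O1 drops to a single bond, and C8-N3 drops to a double bond. Curved arrows give the same account: the lone pair on C4 becomes the pi bond of C4-C9, one pair of C9-O1 moves onto O1, a lone pair of O1 makes the new bond C8-O1, and one pair of C8-N3 moves onto N3 as a lone pair. That bookkeeping clears both formal charges, and the product as drawn carries none. The tert-butyl group and the methyl groups take part in no bond change. All of these changes belong to one step, and its barrier is the number you asked about.

Each number in a solvent rests on single points at the gas-phase geometries, in electronic energy at B3LYP-D3(BJ)/def2-SVP, and is set against the gas phase; the barrier is counted from the minimum at the reactant end of the path; up to 0.5 kcal/mol counts as about the same. For this ring closure the calculation finds a barrier of 1.1 kcal/mol in the gas phase. For acetonitrile, the conductor-like model raises the barrier by 1.3 kcal/mol; SMD raises it by 1.4 kcal/mol. For toluene, the conductor-like model raises the barrier by 0.7 kcal/mol; SMD raises it by 0.9 kcal/mol. Of the two solvents in the conductor-like model, acetonitrile gives the higher barrier, by 0.6 kcal/mol. The charges are IAO charges. The labelled atoms are O1, C9, C4, N3 and C8 of the chain as drawn, and at them C8-O1 forms, C4-C9 rises to a double bond, C9-O1 drops to a single bond and C8-N3 drops to a double bond. Signs aside, the labelled atoms bear about as much charge at the transition state as at the reactant end of the path. Of every 100 steps computed alike whose labelled atoms bear about as much charge, signs aside, at the transition state, acetonitrile in the conductor-like model lowers the barrier in 46, leaves it about the same in 36 and raises it in 18: this step is one of the 18 with the higher barrier; in SMD acetonitrile raises this step's barrier.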